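Groups at the reacting atoms, as drawn in `O=C(C1CC[C:7](=[O+:8][O-:3])[CH2:1]C1)C(F)(F)F>>O=C([C@@H]1CC[C:7]([O:8][OH:3])=[CH:1]C1)C(F)(F)F`: C7 is a ring carbon carrying the carbonyl oxide, with O8 doubly bonded to it and O3 at the end of the chain, and its ring neighbour C1 is a methylene holding H1. The step drawn here, read from left to right, is a 1,4-shift of a hydrogen from the syn alkyl group of a carbonyl oxide to its end oxygen. The reactant, `O=C(C1CC[C:7](=[O+:8][O-:3])[CH2:1]C1)C(F)(F)F`, is a six-membered carbon ring with the carbonyl oxide on one ring carbon and a trifluoroacetyl group on the ring carbon across from it, two methylenes lying between them on each side. Its formal charges sit on the oxide: plus on O8, minus on O3. The product, `O=C([C@H]1C[CH:1]=[C:7]([O:8][OH:3])CC1)C(F)(F)F`, is a cyclohexene with a hydroperoxide on C7, and its ring carbon bearing the trifluoroacetyl group is drawn with a defined configuration. H1-O3 is the new bond on the product side, and H1-C1 is gone: H1 passes from C1 to O3. C1-C7 rises to a double bond. C7-O8 drops to a single bond. C1 is left with one hydrogen, and neither oxygen has a formal charge on the product side.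

The comparison is of electronic energies in the gas phase; both levels are run on one set of geometries, from B3LYP-D3(BJ)/def2-SVP; by reaction energy is meant the difference between the reactant and the product, each at its lowest located minimum. This step's reaction energy is -24.2 kcal/mol at M06-2X/def2-TZVP and -22.4 kcal/mol at ωB97M-V/def2-TZVP: the reaction energy shifts by +1.8 kcal/mol. In this class, with 63 steps counted, the median shift is +1.7 kcal/mol and eight of ten fall between +1.3 kcal/mol and +2.2 kcal/mol; this step is not among those counted; it lies inside that span. As to a further step of the class, its reaction energy at M06-2X/def2-TZVP plus 1.7 kcal/mol stands for the one at ωB97M-V/def2-TZVP, usually to within 0.5 kcal/mol (how far that span reaches from its median); that margin is on the change of level alone. Worked on this step, -24.2 kcal/mol plus 1.7 kcal/mol makes -22.5 kcal/mol; the value computed at ωB97M-V/def2-TZVP is -22.4 kcal/mol, a gap of 0.1 kcal/mol, inside the margin; the rule aside, 1.8 kcal/mol separates the value at M06-2X/def2-TZVP from the value at ωB97M-V/def2-TZVP.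

How often such an estimate holds was counted on some computed cases of the class; for further cases it may hold less often.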